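Question: follow the step `C1C[N+:6]([O-:5])=[CH:3]C1.C[C:1](C(F)(F)F)=[CH2:2]>>C[C@:1]1(C(F)(F)F)[C@H:3]2CCC[N:6]2[O:5][CH2:2]1` from its reactant end to its product end, and state where its transition state lies and how high its barrier stands.

Answer: two bonds have to be made, C3-C1 and O5-C2. C3-N6 drops to a single bond, and C1-C2 drops to a single bond. The nitrone `[O-:5][N+:6]1=[CH:3]CCC1` has a ring of five atoms. N6 carries the formal positive charge, O5 carries the formal negative charge, and C3 is joined to N6 by the double bond. The alkene `[CH2:2]=[C:1](C)C(F)(F)F` has a methyl group and the trifluoromethyl group on C1, and C2 is its methylene end. The drawing joins C3 to C1 and O5 to C2, so C1 ends up bonded to four carbon atoms and C3 keeps its hydrogen. The methyl group and the trifluoromethyl group both stay on C1, and the three ring methylene groups of the nitrone take no part in the drawn change. The product `C[C@@:1]1(C(F)(F)F)[CH2:2][O:5][N:6]2CCC[C@@H:3]21` has two rings of five atoms, and they share the bond C3-N6. The new ring runs through C1, C3, N6, O5 and C2.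

The step drawn here, read from left to right, is a 1,3-dipolar cycloaddition of a nitrone to an alkene. Along the path the bonds change in one stage. The transition state examined is the exo one, and the reacting atoms form a ring of five atoms there. Endo and exo go by the alkene's methyl group here, and not by its trifluoromethyl group.

Energies and bond orders come in next, and their conventions go with them. The setting, unless another is named: electronic energy, B3LYP-D3(BJ)/def2-SVP, the gas phase, with a barrier measured from the complex of the two partners. Bond orders are Wiberg bond orders in the IAO basis.

The atoms to watch are C3 with C1 and O5 with C2. 2% into the stretch of the path in which the bonds change, the electronic energy at B3LYP-D3(BJ)/def2-SVP in the gas phase stands at 4.2 kcal/mol above the complex of the two partners; C3-C1 is 2.80 Å long (bond order 0.05), O5-C2 is 2.46 Å long (0.09).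

Where does the transition state lie? The transition state is reached at 55% of the stretch of the path in which the bonds change. Is it early, central or late? Early or late is judged here by the bond orders: on average the two forming bonds have come 43% of their way at the transition state (early under 40%, late over 60%), which makes it central; the place on the way, in per cent of the stretch, is a second measure. How high is the barrier? The calculation gives a barrier of 14.9 kcal/mol at B3LYP-D3(BJ)/def2-SVP in the gas phase, in electronic energy, above the complex of the two partners. Beside it stands a barrier of 17.6 kcal/mol at ωB97M-V/def2-TZVP//B3LYP-D3(BJ)/def2-SVP in the gas phase, in electronic energy, above the complex of the two partners.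

Turning to C3-C1 and O5-C2 at the transition state, 55% into the stretch of the path in which the bonds change, the electronic energy at B3LYP-D3(BJ)/def2-SVP in the gas phase stands at 14.9 kcal/mol above the complex of the two partners; C3-C1 is 2.23 Å long (bond order 0.37), O5-C2 is 1.93 Å long (0.47). The point at 55% of that stretch is not the path's end: its energy stands 31.5 kcal/mol above the minimum at the product end of the path. The step has a -16.6 kcal/mol reaction energy at B3LYP-D3(BJ)/def2-SVP in the gas phase, in electronic energy, between the minima at the two ends of the path.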